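What does the step `C[CH:4]=[C:6]=O.C[C:2](=O)[O:1]O>>C[C:2](=O)[C:6](=O)[CH:4](C)[O:1]O` do to its bonds, and how is its barrier to be estimated? The bonds change in a ring of four reacting atoms at the saddle point: O1, C2, C6 and C4. In this step, as in every member of its class, a carbon-carbon bond forms, a carbon-oxygen bond forms, a carbon-oxygen bond breaks and a carbon-carbon double bond becomes a single bond; the members are steps that start from two molecules, all from a public data set and recomputed here. For the class it counts which bonds change and which of them share an atom, nothing else in the molecules; no member has more than 10 non-hydrogen atoms. One reactant, `C[CH:4]=[C:6]=O`, is methylketene. Its C4 bears a methyl group and a hydrogen and is double-bonded to C6, and C6 bears a doubly bonded oxygen and no other substituent. The other reactant, `C[C:2](=O)[O:1]O`, is peracetic acid. Its C2 bears a methyl group and a doubly bonded oxygen and is singly bonded to O1, the inner oxygen of the peroxide unit; O1 carries the other peroxide oxygen, and that oxygen carries the hydrogen. C2-O1 breaks, which separates the acetyl group from the peroxide unit. C2-C6 forms between the acetyl carbon and the carbonyl carbon of the ketene. O1-C4 forms between the inner peroxide oxygen and the methyl-bearing ketene carbon. C4-C6 drops to a single bond. The product `C[C:2](=O)[C:6](=O)[CH:4](C)[O:1]O` is new in two places: C6 now bears the acetyl group beside its own carbonyl oxygen, which places two carbonyl carbons side by side, and C4 bears a hydroperoxy group through O1, beside its methyl group and hydrogen. Measured from the separated molecules, the two barriers share one level, B3LYP-D3(BJ)/def2-SVP, which also gave geometries and harmonic frequencies; each gas counts as ideal, 1 atm, 298.15 K; in this class two molecules meet at the saddle point. The Gibbs free energy of activation is the electronic barrier plus the changes in zero-point energy and thermal enthalpy, plus the entropy term, which is minus the temperature times the change in entropy. This step's barrier is 62.7 kcal/mol in electronic energy and 75.1 kcal/mol in free energy: a correction of +12.4 kcal/mol. Two molecules become one unit at the saddle point, so free motion turns into vibration: the entropy term alone comes to +13.5 kcal/mol. Over 170 counted steps of the class: a median correction of +12.6 kcal/mol, +9.8 kcal/mol to +14.2 kcal/mol for four in five; this step's correction lies inside that range. To estimate a further step of this class, add 12.6 kcal/mol to its electronic barrier and expect to be within 2.8 kcal/mol, as for at least four in five counted steps. Tried on this step: 62.7 kcal/mol and 12.6 kcal/mol add up to 75.3 kcal/mol; the calculation gives 75.1 kcal/mol: 0.2 kcal/mol off, inside the margin. On the same geometries the more reliable ωB97M-V/def2-TZVP gives this step an electronic barrier of 70.8 kcal/mol.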